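A: Which bonds change in this sulfoxide, and what becomes of its barrier between two kinds of calculation?

B: Let us begin with the groups on the reacting atoms, as the drawing gives them: `CC[C:4](CC)([CH2:7]C)[S@@:9](C)=[O:2]>>CC[C:4](CC)=[CH:7]C.C[S:9][OH:2]`. C4 bears two ethyl groups, C7 and S9, and no hydrogen. C7 is a methylene carbon next to C4: it bears a methyl group, H7 and a second hydrogen. S9 is the sulfoxide sulfur, a stereocentre as drawn, with a methyl group, a single bond to C4 and a double bond to O2. The step drawn here, read from left to right, is a sulfoxide syn elimination. Two bonds break and one forms. The H7-C7 bond breaks and the H7-O2 bond forms, which hands H7 from carbon to oxygen. The C4-S9 bond breaks as well, and that cuts the molecule into two products. C7-C4 rises to a double bond. The alkene `C[CH:7]=[C:4](CC)CC` has that new double bond, with two ethyl groups on C4 and a methyl group and one hydrogen on C7. In the second product, `C[S:9][OH:2]`, S9 bears its methyl group and a single bond to O2, and O2 now bears the former H7. On geometries from B3LYP-D3(BJ)/def2-SVP throughout: electronic energies in the gas phase, with barriers from the reactant at its lowest located minimum. From B3LYP/def2-SVP to B3LYP-D3(BJ)/def2-SVP this step's barrier goes from 19.1 kcal/mol to 20.8 kcal/mol: by +1.7 kcal/mol. The median move among 121 steps of its class computed alike is +1.0 kcal/mol; the middle eight tenths reach from +0.1 kcal/mol to +2.1 kcal/mol: this step lies inside that span. The median move of the class, +1.0 kcal/mol, falls short of the allowance in size, so the allowance weighs more; on a next step computed alike the B3LYP/def2-SVP barrier and the class's median together estimate the barrier that B3LYP-D3(BJ)/def2-SVP would give, allowance 1.1 kcal/mol: no fewer than eight of ten counted steps lay within the allowance. Left as they are, this step's two barriers are 1.7 kcal/mol apart; counting the median in, the sum is 20.1 kcal/mol, the distance 0.7 kcal/mol: within the allowance. The 121 steps counted include this step. On the same geometries the more reliable ωB97M-V/def2-TZVP gives this step a barrier of 32.5 kcal/mol.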